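`C[C:2](=O)[N:8](C)O[CH:4]=[O:1]`

Four atoms carry this rearrangement, and they make a ring: N8, C2, O1 and C4. Here is the starting material with its labels, `C[C:2](=O)[N:8](C)O[CH:4]=[O:1]`. N8 is an amide nitrogen. It holds a methyl group, the acetyl carbon C2, and an oxygen that leads on to the formyl carbon C4. C4 has a hydrogen and a double bond to O1. The product is `C[C:2](=O)[O:1][CH:4]1O[N:8]1C`. In it, N8, C4 and the linking oxygen sit in a three-membered ring, and the acetyl group hangs on O1 as an ester.

Reading the two drawings side by side gives the list of changes. N8-C4 forms, and this closes the small ring. C2-O1 forms, which puts the acetyl group on its new oxygen. N8-C2 breaks, so the amide link is gone. C4-O1 drops to a single bond. In plain terms the acetyl group moves from nitrogen to the formyl oxygen while nitrogen takes hold of the formyl carbon, all around a ring of four atoms.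

That leaves several things open. How high is the climb? Where on the way does the top lie? Does the acetyl group let go of N8 and land on O1 in one motion, or does the path stop somewhere between? And does ring closure at C4 run alongside the new ester bond, or is one of the two ahead?

Two conventions are needed for the walk along the path. For the energies, what follows is electronic energy at B3LYP-D3(BJ)/def2-SVP in the gas phase wherever nothing else is named, with each barrier counted from the minimum at the reactant end of the path. For the bonds, the charges are IAO charges and the bond orders are of Wiberg's kind, in the IAO basis.

The place to look in the middle of the path is the acetyl carbon C2, which has one partner to leave and one to reach, and next to it the contact from N8 to C4. The calculation gives this much: at 50% of the stretch of the path in which the bonds change the electronic energy at B3LYP-D3(BJ)/def2-SVP in the gas phase is 59.5 kcal/mol above the minimum at the reactant end of the path, with N8-C4 at 1.48 Å (bond order 0.78), C2-O1 at 2.05 Å (0.23), N8-C2 at 1.74 Å (0.59).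

Where is the top from here? By the calculation, the transition state lies at 56% of the stretch of the path in which the bonds change. The climb itself comes out as a 60.7 kcal/mol barrier in electronic energy above the minimum at the reactant end of the path at B3LYP-D3(BJ)/def2-SVP in the gas phase. On the same geometries a second method gives a 58.6 kcal/mol barrier in electronic energy above the minimum at the reactant end of the path at ωB97M-V/def2-TZVP//B3LYP-D3(BJ)/def2-SVP in the gas phase.

As for a stop on the way, the path has a single stage.

Now the two new bonds against each other. According to the calculation, along the path C2-O1 lags behind N8-C4.

What remains is the product end. The things to check there are whether the three-membered ring stands, how the acetyl group is held by O1, and what is left of the old amide link. The calculation shows that at 99% of the stretch of the path in which the bonds change the electronic energy at B3LYP-D3(BJ)/def2-SVP in the gas phase is 38.6 kcal/mol above the minimum at the reactant end of the path, with N8-C4 at 1.41 Å (bond order 0.97), C2-O1 at 1.43 Å (0.87), N8-C2 at 2.42 Å (0.04).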